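How far along its path does the saddle point of this step lie, and how does that compare with its class: `Cl[C:8](=[CH2:3])[CH:6]=[O:2].C1CO[CH:9]=[CH:5]C1>>Cl[C:8]1=[CH:6][O:2][C@H:5]2CCCO[C@H:9]2[CH2:3]1`?

Start with the bonds. Two have to be made, C3-C9 and O2-C5, and none has to be broken outright. The other bonds that change keep their atoms joined: C3-C8, C6-O2 and C9-C5 each drop to a single bond, and C8-C6 rises to a double bond.

The step drawn here, read from left to right, is a hetero-Diels-Alder reaction of a heterodiene with an alkene.

Now take the two molecules in turn. The heterodiene is a small unsaturated aldehyde, and its chain of four reacting atoms runs O2, C6, C8, C3. O2 is the carbonyl oxygen and C6 the aldehyde carbon with its one hydrogen. C8 is the carbon that bears the chlorine, and C3 is a methylene end.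

The alkene is a cyclic enol ether, a six-membered ring of one oxygen, three methylene groups and the two alkene carbons C9 and C5. C9 bears the ring oxygen and one hydrogen. C5 bears one hydrogen and a ring methylene group.

The two partners are joined end to end. The methylene end C3 bonds to C9, the carbon that bears the ring oxygen, and the carbonyl oxygen O2 bonds to C5, the carbon that bears the ring methylene group. No atom leaves, and the chlorine stays on C8.

Read the product next. C8 still carries the chlorine and now has its double bond to C6, which holds O2 and its hydrogen. C3 has become a methylene group between C8 and C9. C5 bears O2 and C9 bears the old ring oxygen, so each of these two neighbouring carbons now carries an oxygen. A new six-membered ring of C3, C8, C6, O2, C5 and C9 shares the C5-C9 bond with the old ring, and C5 and C9 are drawn as stereocentres.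

At the saddle point, the reacting atoms form a ring of six atoms, and the approach is exo.

At B3LYP-D3(BJ)/def2-SVP in the gas phase: electronic energies, counted from the complex of the two partners; a bond's progress is the share made of its change in Wiberg bond order between the path's two ends. The barrier comes to 28.7 kcal/mol, the reaction energy to -20.3 kcal/mol. The saddle point has C3-C9 at 1.93 Å (bond order 0.53) and O2-C5 at 2.23 Å (bond order 0.28). There the two forming bonds have come 42% of their way on the mean; in its class, 165 steps computed alike, the median is 35% and eight of ten lie between 28% and 42%: this step lies at the upper edge of that span, within a point of its end. Cut in two at their median reaction energy, -29.0 kcal/mol, these steps part so: the more downhill half has its saddle points at a median of 30%, the other half at 39%: in this class the bonds have come less far at the saddle points of the more downhill steps; this step is of the less downhill half. Its class beside two others computed alike, in the order of their median reaction energies; each gives that median and the median of how far the bonds have come at the saddle points: 158 steps of the kind a 1,3-dipolar cycloaddition of an azimine to an alkyne: -51.5 kcal/mol, 30%; this step's own class, 165 steps: -29.0 kcal/mol, 35%; 73 steps of the kind a 1,5-shift of an acyl group between the two oxygens of an enol ester of a 1,3-dicarbonyl compound: +0.3 kcal/mol, 50%. Of every 100 steps of this step's class 63 have the bond in C3-C9's place further along at the saddle point, 0 the one in O2-C5's place, and in 37 the two are level or no call can be made; in this step C3-C9 is the further along. On a next step of this step's class allow for 7 points to either side of the class's median: eight of ten or more of its steps lie within that; less far the more downhill that next step is.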